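`C[C@H](c1ccc(Br)cc1)[CH:9]=[O+:6][BH3-:1]`

C9 carries one hydrogen, is doubly bonded to O6, and has as its neighbour a stereogenic carbon that bears a methyl group, a hydrogen and a para-bromophenyl ring. The ring holds its bromine para to that stereogenic carbon. O6 carries a formal positive charge and is bonded to both C9 and B1. B1 carries a formal negative charge and three hydrogens, one of which is H1. The stereogenic carbon keeps the same four substituents on both sides of the drawing, and the methyl group and the ring stand away from the bonds that change.

The step as drawn is `C[C@H](c1ccc(Br)cc1)[CH:9]=[O+:6][BH3-:1]>>C[C@H](c1ccc(Br)cc1)[CH2:9][O:6][BH2:1]`. As drawn, from left to right, this step is a hydride shift from boron to carbon in the Lewis adduct of a borane and a carbonyl compound.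

Reading the two sides against each other gives the changes. H1-C9 forms and B1-H1 breaks, so H1 passes from B1 to C9. The other two hydrogens on B1 stay there. C9-O6 drops to a single bond. O6 stays joined to B1 on both sides, and the formal charges on O6 and B1 are gone on the right. Counting bonds, B1 has four on the left and three on the right, O6 has three on the left and two on the right, and C9 holds two hydrogens on the right.

Distances and energies lie beyond the drawing and come from the calculation. What follows is electronic energy at B3LYP-D3(BJ)/def2-SVP in the gas phase wherever nothing else is named, with each barrier counted from the minimum at the reactant end of the path. The bond orders are of Wiberg's kind, in the IAO basis and the charges are IAO charges. The path has a single stage.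

Where does the transition state lie? The transition state lies at 3% of the stretch of the path in which the bonds change. How far have the bond changes come at that point? Judged by how far the bond changes have come at the transition state, 6% on average (under 40% early, over 60% late), the transition state is early; the per cent of the stretch says where it lies on the way, which is another measure. How high does the transition state stand above the adduct? The calculation gives a barrier of 15.0 kcal/mol in electronic energy above the minimum at the reactant end of the path at B3LYP-D3(BJ)/def2-SVP in the gas phase. Beside it stands a barrier of 13.5 kcal/mol in electronic energy above the minimum at the reactant end of the path at ωB97M-V/def2-TZVP//B3LYP-D3(BJ)/def2-SVP in the gas phase.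

How do H1-C9 and B1-H1 stand further along the path? 49% into the stretch of the path in which the bonds change, the electronic energy at B3LYP-D3(BJ)/def2-SVP in the gas phase stands at 1.9 kcal/mol below the minimum at the reactant end of the path; H1-C9 is 1.26 Å long (bond order 0.59), B1-H1 is 1.46 Å long (0.30). H1 remains the atom to look at. 98% into that stretch the energy stands at -14.1 kcal/mol; H1-C9 is 1.12 Å long (bond order 0.88), B1-H1 is 2.01 Å long (0.04). At 98% of that stretch the path is not yet at its end: the energy there lies 24.0 kcal/mol above the minimum at the product end of the path. The step comes with a -38.1 kcal/mol reaction energy in electronic energy between the minima at the two ends of the path at B3LYP-D3(BJ)/def2-SVP in the gas phase.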